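Two new bonds have to be made between `CC[C:5]([CH:4]=[CH2:7])=[CH2:3]` and `C[C:6]([N+](=O)[O-])=[CH2:9]`, and the labels leave a choice. On the meta route, drawn as `CC[C:5]([CH:4]=[CH2:7])=[CH2:3].C[C:6]([N+](=O)[O-])=[CH2:9]>>CC[C:5]1=[CH:4][CH2:7][CH2:9][C@@:6](C)([N+](=O)[O-])[CH2:3]1`, C7-C9 and C3-C6 form; on the para route, drawn as `CC[C:5]([CH:4]=[CH2:7])=[CH2:3].C[C:6]([N+](=O)[O-])=[CH2:9]>>CC[C:5]1=[CH:4][CH2:7][C@@:6](C)([N+](=O)[O-])[CH2:9][CH2:3]1`, C7-C6 and C3-C9 form. Of the bonds already drawn, none has to be lost outright: on either route C7-C4, C5-C3 and C9-C6 each drop to a single bond, and C4-C5 rises to a double bond. Each route also comes in two shapes, exo and endo, and in each of them the reacting atoms form a ring of six atoms at the transition state. That makes four paths: exo meta, exo para, endo meta and endo para. What has to be known before anything can be said about them? How far has each new bond come at its transition state, how high is each barrier, and can the four be told apart at all?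

A yardstick is needed before any bond can be said to have come anywhere: by bond order is meant the Wiberg bond order in the IAO basis, at B3LYP-D3(BJ)/def2-SVP. In the optimised structures, C7-C9 stands at 42% of its change in bond order at the transition state of the exo meta path, while C3-C6 stands at 24% of its change in bond order. Swapping the pairing, C7-C6 stands at 22% of its change in bond order at the transition state of the exo para path, while C3-C9 stands at 44% of its change in bond order. Swapping the shape instead, C7-C9 stands at 44% of its change in bond order at the transition state of the endo meta path, while C3-C6 stands at 23% of its change in bond order. With both swapped, C7-C6 stands at 21% of its change in bond order at the transition state of the endo para path, while C3-C9 stands at 45% of its change in bond order. Does that place the saddle points near the starting molecules or near the products? The transition state is early in all four paths.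

Now the heights, and first a convention: unless the sentence names something else, read every energy as electronic energy at ωB97M-V/def2-TZVP on geometries from B3LYP-D3(BJ)/def2-SVP in the gas phase and every barrier as measured from the separated molecules. The calculation finds a barrier on the exo meta path of 17.6 kcal/mol in electronic energy above the separated molecules at ωB97M-V/def2-TZVP//B3LYP-D3(BJ)/def2-SVP in the gas phase. Next comes a barrier on the exo para path of 17.3 kcal/mol in electronic energy above the separated molecules at ωB97M-V/def2-TZVP//B3LYP-D3(BJ)/def2-SVP in the gas phase. The third path shows a barrier on the endo meta path of 16.4 kcal/mol in electronic energy above the separated molecules at ωB97M-V/def2-TZVP//B3LYP-D3(BJ)/def2-SVP in the gas phase. The fourth shows a barrier on the endo para path of 16.2 kcal/mol in electronic energy above the separated molecules at ωB97M-V/def2-TZVP//B3LYP-D3(BJ)/def2-SVP in the gas phase.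

Can the two endo paths be told apart? The barrier in electronic energy above the separated molecules at ωB97M-V/def2-TZVP//B3LYP-D3(BJ)/def2-SVP in the gas phase of the endo meta path and that of the endo para path lie 0.2 kcal/mol apart, which counts as about the same. The endo para path and the endo meta path lie too close to name a winner. How wide is the whole field? The series shows a range of 1.4 kcal/mol between the lowest and the highest value of the barrier in electronic energy above the separated molecules at ωB97M-V/def2-TZVP//B3LYP-D3(BJ)/def2-SVP in the gas phase in the series.

Does the shape matter on a given route? On the para route, the barrier in electronic energy above the separated molecules at ωB97M-V/def2-TZVP//B3LYP-D3(BJ)/def2-SVP in the gas phase on the endo para path, 16.2 kcal/mol, is lower than that on the exo para path, 17.3 kcal/mol. On the meta route, the barrier in electronic energy above the separated molecules at ωB97M-V/def2-TZVP//B3LYP-D3(BJ)/def2-SVP in the gas phase on the exo meta path, 17.6 kcal/mol, is higher than that on the endo meta path, 16.4 kcal/mol. And across shape and route at once? The barrier in electronic energy above the separated molecules at ωB97M-V/def2-TZVP//B3LYP-D3(BJ)/def2-SVP in the gas phase on the exo para path, 17.3 kcal/mol, and that on the endo meta path, 16.4 kcal/mol, are about the same.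

What do the products come to? Here the order runs in rising order of the reaction energy in electronic energy between the separate, relaxed molecules of the two sides at ωB97M-V/def2-TZVP//B3LYP-D3(BJ)/def2-SVP in the gas phase: the endo meta path, -50.9 kcal/mol, and the exo meta path, -50.9 kcal/mol, and the endo para path, -50.6 kcal/mol, and the exo para path, -50.6 kcal/mol, about the same.

What sets the transition states apart, then? Which new bond has come further? On the meta route, C7-C9 is further along than C3-C6 at the transition state of the exo meta path, and C7-C9 is further along than C3-C6 at the transition state of the endo meta path. On the para route, C3-C9 is further along than C7-C6 at the transition state of the exo para path, and at the transition state of the endo para path, C3-C9 is further along than C7-C6. The remaining quantity to ask for is the synchronicity. The meta pair shows a synchronicity of 0.73 at the transition state of the exo meta path and a synchronicity of 0.68 at the transition state of the endo meta path. The para pair shows a synchronicity of 0.68 at the transition state of the exo para path and a synchronicity of 0.63 at the transition state of the endo para path.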